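Look at which groups sit on the reacting atoms in `O=C(C(F)(F)F)[c:3]1nc[cH:7][n:8][n:2]1.COC(=O)CC[C:5]#[CH:6]>>COC(=O)CC[c:5]1[c:3](C(=O)C(F)(F)F)nc[cH:7][cH:6]1.[N:8]#[N:2]`. In the six-membered ring on the left, C3 carries a carbonyl group that bears a trifluoromethyl group, and its neighbour in the ring is N2. C7 carries a hydrogen, and its neighbour is N8. N2 and N8 are bonded to each other. On the alkyne, C5 carries a chain of two methylene groups that ends in the methyl ester, and C6, the terminal carbon, carries a hydrogen.

Now compare the two sides of the arrow. Two new bonds form, C3-C5 and C7-C6. Two ring bonds break, C3-N2 and N8-C7. N2 and N8 leave the ring as dinitrogen, and in the new six-membered ring, which holds one nitrogen atom, the carbonyl group on C3 stands next to the chain on C5.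

The step drawn here, read from left to right, is a Diels-Alder reaction of a triazine or pyridazine with an alkyne in which dinitrogen leaves in the same kinetic step. From the saddle point the path followed at this level leads down to the aromatic ring and dinitrogen and passes the bicyclic adduct's geometry without stopping at a minimum.

You now have four bonds to follow along the path. We need the conventions for that walk: the level is B3LYP-D3(BJ)/def2-SVP in the gas phase, the energies are given in electronic energy and a barrier is counted from the complex of the two partners, unless something else is named. Also, by bond order is meant the Wiberg bond order in the IAO basis.

Where on the way do you meet the transition state? The transition state lies at 17% of the stretch of the path in which the bonds change. How high is that saddle point? The climb comes out as a barrier of 21.0 kcal/mol at B3LYP-D3(BJ)/def2-SVP in the gas phase, in electronic energy, above the complex of the two partners, and next to it stands a barrier of 24.1 kcal/mol at ωB97M-V/def2-TZVP//B3LYP-D3(BJ)/def2-SVP in the gas phase, in electronic energy, above the complex of the two partners.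

Look at the pairs C3 and C5, C7 and C6, and at the ring bonds C3-N2 and N8-C7: at 17% of the stretch of the path in which the bonds change, the electronic energy at B3LYP-D3(BJ)/def2-SVP in the gas phase is 21.0 kcal/mol above the complex of the two partners, with C3-C5 at 2.38 Å (bond order 0.24), C7-C6 at 2.06 Å (0.40), C3-N2 at 1.38 Å (1.22), N8-C7 at 1.39 Å (1.23). How far along is the transition state by bond order? The four forming and breaking bonds have made 19% of their change in bond order at the transition state, on average: by that measure (under 40% early, over 60% late) it is early; where it lies on the way, in per cent of the stretch, is another measure.

Do the bonds change together or one after the other? Along the path C3-C5 changes before C3-N2, and along the path C7-C6 changes before N8-C7. And the two ring bonds that break? Along the path C3-N2 and N8-C7 change together. The path runs in two stages through a single transition state, with no minimum between them.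

Now turn to the ring bonds C3-N2 and N8-C7 once more, and read them beside C3-C5 and C7-C6: at 75% of the stretch of the path in which the bonds change, the electronic energy at B3LYP-D3(BJ)/def2-SVP in the gas phase is 29.9 kcal/mol below the complex of the two partners, with C3-C5 at 1.48 Å (bond order 1.09), C7-C6 at 1.46 Å (1.14), C3-N2 at 1.83 Å (0.50), N8-C7 at 1.80 Å (0.54).

At 75% of that stretch the path is not yet at its end: the energy there lies 71.8 kcal/mol above the minimum at the product end of the path. The whole step carries a -101.7 kcal/mol reaction energy at B3LYP-D3(BJ)/def2-SVP in the gas phase, in electronic energy, between the minima at the two ends of the path.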